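`CC[C:7](=[O:9])[N:8](C)[Si:5](C)(C)C`

Both reactions share one frame: a carbonyl carbon C7 bonded to O9 and to N8, with N8 carrying a methyl group and a trimethylsilyl group through Si5. Written out, the ethyl member is `CC[C:7](=[O:9])[N:8](C)[Si:5](C)(C)C>>CC/[C:7]([O:9][Si:5](C)(C)C)=[N:8]\C` and the hydrogen member is `C[N:8]([CH:7]=[O:9])[Si:5](C)(C)C>>C/[N:8]=[CH:7]/[O:9][Si:5](C)(C)C`. In both, Si5-O9 forms and Si5-N8 breaks in the same step. N8-C7 rises to a double bond and C7-O9 drops to a single bond. The silicon ends up on O9, and N8 keeps its methyl group.

What differs is the group on C7: ethyl in one member, hydrogen in the other. It sits next to N8 and O9, the two atoms that lose and gain a bond to silicon, and on the very carbon whose two bonds change order. What does this swap do to the barrier? Does the passage of the silicon look any different at the transition state? And where does each step end?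

The first question needs an energy, and what follows is electronic energy at ωB97M-V/def2-TZVP on geometries from B3LYP-D3(BJ)/def2-SVP in the gas phase wherever nothing else is named, with each barrier counted from the reactant at its lowest located minimum. In the calculation, from the hydrogen member to the ethyl member the barrier in electronic energy above the reactant at its lowest located minimum at ωB97M-V/def2-TZVP//B3LYP-D3(BJ)/def2-SVP in the gas phase goes down by 2.6 kcal/mol, from 18.8 kcal/mol to 16.2 kcal/mol.

Now the transition states, one bond at a time. How far has Si5-O9 formed in each member, and how far has Si5-N8 broken? How evenly do the two go? Here bond orders are Wiberg bond orders in the IAO basis, at B3LYP-D3(BJ)/def2-SVP. For these bonds, the two members are about the same in the mean share of their change in bond order that the two forming and breaking bonds have made, the share of its change in bond order that Si5-O9 has made, the share of its change in bond order that Si5-N8 has made and the synchronicity, all at the transition state. As for the place on the path, the transition state is central in both members.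

Then the far end of the step, where each product has silicon on O9 and a double bond between C7 and N8. Comparing the two sides, the reaction energy in electronic energy between the separate, relaxed molecules of the two sides at ωB97M-V/def2-TZVP//B3LYP-D3(BJ)/def2-SVP in the gas phase for the ethyl member, 3.3 kcal/mol, is higher than that for the hydrogen member, 1.6 kcal/mol.

A final look at the barriers goes to the geometry optimisation, where the barrier in electronic energy above the reactant at its lowest located minimum at B3LYP-D3(BJ)/def2-SVP in the gas phase for the hydrogen member, 21.4 kcal/mol, is higher than that for the ethyl member, 18.3 kcal/mol.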